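`C[O:4][C:8](C)(O)[CH:7](C)[C:5]#N`

What happens to the barrier of this rearrangement when the energies come from a second kind of calculation, and what do I allow on a next step of its kind?

Start with the groups on the two neighbouring carbons C7 and C8, as drawn: `C[O:4][C:8](C)(O)[CH:7](C)[C:5]#N>>C[O:4][CH:7](C)[C:8](C)(O)[C:5]#N`. A carbon-carbon bond forms, a carbon-oxygen bond forms, a carbon-carbon bond breaks and a carbon-oxygen bond breaks: this pattern the step shares with the other members of its class, steps that start from one molecule, all from two public data sets, all recomputed alike. Membership goes by the changing bonds and by which of them share an atom, not by what else the molecule bears; the largest member has 10 non-hydrogen atoms.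

The reactant is an open chain with no ring as drawn, and it carries no formal charge. C8 bears the methoxy group through its oxygen O4, a hydroxyl group, a methyl group and its neighbour C7. C7 bears one hydrogen, a methyl group and the cyano group through its carbon C5. The two groups that take part are therefore the methoxy group on C8 and the cyano group on C7. C7-C5 breaks and C8-O4 breaks in this step, while C8-C5 forms and C7-O4 forms. At the saddle point O4, C5, C7 and C8 form a ring of four atoms. In the product, an isomer of the reactant, C8 bears the cyano group beside its hydroxyl and methyl groups, and C7 bears the methoxy group beside its hydrogen and methyl group.

Gas phase, electronic energies, barriers from the minimum at the reactant end of the path; the geometries come from B3LYP-D3(BJ)/def2-SVP. This step's barrier reads 86.1 kcal/mol at B3LYP-D3(BJ)/def2-SVP and 86.4 kcal/mol at ωB97M-V/def2-TZVP, a move by +0.3 kcal/mol. Its class, 95 steps computed alike, has a median of +4.9 kcal/mol for that change, with eight of ten from +1.5 kcal/mol to +8.1 kcal/mol: this step lies under the lower end of that span. What carries over to a next step computed alike is the barrier at B3LYP-D3(BJ)/def2-SVP plus the class's median, with an allowance of 3.4 kcal/mol, as an estimate of the barrier at ωB97M-V/def2-TZVP: it held in eight of ten or more of these steps. Left as it stands, this step's 86.1 kcal/mol at B3LYP-D3(BJ)/def2-SVP lies 0.3 kcal/mol from its barrier at ωB97M-V/def2-TZVP; the class's median added gives a sum of 91.0 kcal/mol, 4.6 kcal/mol away: outside the allowance; on this step the median added makes the miss larger, not smaller. This step belongs to the 95 steps counted.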